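I read the drawing: `C[Si](C)(C)[N:4]=[N+:2]=[N-:1].CCOC[C:9]#[CH:7]>>CCOC[c:9]1[n:1][n:2][n:4]([Si](C)(C)C)[cH:7]1`. A trimethylsilyl group sits on N4, and N4 is one end of the azide chain N4, N2, N1. N2 carries the formal plus charge and N1 the formal minus charge. N1 bears no substituent. On the other partner, C7 is the terminal alkyne carbon and bears a hydrogen. C9 is its neighbour across the triple bond C7-C9. C9 bears a methylene group linked through oxygen to an ethyl group. Now the product: N4 is joined to C7, and N1 is joined to C9. N4-C7 forms and N1-C9 forms, two new bonds. The trimethylsilyl group stays on N4, the hydrogen on C7 and the ethoxymethyl group on C9. The five-membered ring of the product holds N1, N2, N4, C7 and C9.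

As drawn, from left to right, this step is a 1,3-dipolar cycloaddition of an azide to an alkyne.

At the saddle point the reacting atoms form a ring of five atoms. That saddle point and the minima on both sides were optimised at B3LYP-D3(BJ)/def2-SVP. Every other level I go through is a single point on those geometries. How high is the barrier at the level of the optimisation? How far does the number differ at each other level? What reaction energy stands beside each barrier?

I fix the convention now. Unless something else is named, barriers are counted from the separated molecules and given in electronic energy, in the gas phase, at B3LYP-D3(BJ)/def2-SVP. The calculation puts the step at a 16.0 kcal/mol barrier at B3LYP-D3(BJ)/def2-SVP in the gas phase, in electronic energy, above the separated molecules. Between the two sides I note a -68.4 kcal/mol reaction energy at B3LYP-D3(BJ)/def2-SVP in the gas phase, in electronic energy, between the separate, relaxed molecules of the two sides.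

I keep the functional and change the basis set. The step now has a 19.8 kcal/mol barrier at B3LYP-D3(BJ)/def2-TZVP//B3LYP-D3(BJ)/def2-SVP in the gas phase, in electronic energy, above the separated molecules. For the two sides I write down a -59.9 kcal/mol reaction energy at B3LYP-D3(BJ)/def2-TZVP//B3LYP-D3(BJ)/def2-SVP in the gas phase, in electronic energy, between the separate, relaxed molecules of the two sides. Going from B3LYP-D3(BJ)/def2-SVP to B3LYP-D3(BJ)/def2-TZVP//B3LYP-D3(BJ)/def2-SVP, in electronic energy in the gas phase, raises the barrier, counted from the separated molecules, by 3.8 kcal/mol.

Next comes a second functional, back on the starting basis set. Here the step has a 15.8 kcal/mol barrier at PBE0-D3(BJ)/def2-SVP//B3LYP-D3(BJ)/def2-SVP in the gas phase, in electronic energy, above the separated molecules. Its two sides stand at a -77.1 kcal/mol reaction energy at PBE0-D3(BJ)/def2-SVP//B3LYP-D3(BJ)/def2-SVP in the gas phase, in electronic energy, between the separate, relaxed molecules of the two sides. Going from B3LYP-D3(BJ)/def2-SVP to PBE0-D3(BJ)/def2-SVP//B3LYP-D3(BJ)/def2-SVP, in electronic energy in the gas phase, moves the barrier, counted from the separated molecules, by 0.2 kcal/mol: the two values count as about the same.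

Then a third functional, on that same basis set. I note a 20.0 kcal/mol barrier at ωB97X-D/def2-SVP//B3LYP-D3(BJ)/def2-SVP in the gas phase, in electronic energy, above the separated molecules. Beside it stands a -75.1 kcal/mol reaction energy at ωB97X-D/def2-SVP//B3LYP-D3(BJ)/def2-SVP in the gas phase, in electronic energy, between the separate, relaxed molecules of the two sides. Going from B3LYP-D3(BJ)/def2-SVP to ωB97X-D/def2-SVP//B3LYP-D3(BJ)/def2-SVP, in electronic energy in the gas phase, raises the barrier, counted from the separated molecules, by 4.0 kcal/mol.

I keep that third functional and change the basis set once again. The step has a 21.3 kcal/mol barrier at ωB97X-D/6-311+G(d,p)//B3LYP-D3(BJ)/def2-SVP in the gas phase, in electronic energy, above the separated molecules. The two sides come to a -70.0 kcal/mol reaction energy at ωB97X-D/6-311+G(d,p)//B3LYP-D3(BJ)/def2-SVP in the gas phase, in electronic energy, between the separate, relaxed molecules of the two sides. Going from B3LYP-D3(BJ)/def2-SVP to ωB97X-D/6-311+G(d,p)//B3LYP-D3(BJ)/def2-SVP, in electronic energy in the gas phase, raises the barrier, counted from the separated molecules, by 5.3 kcal/mol.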